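How does this open chain close up into two rings, and how high is the climb on the way?

Let us take it patiently, beginning with the drawing: `O=C[C:6](CCCC/[CH:8]=[CH:9]/[CH:1]=[CH2:5])=[CH2:7]>>O=C[C@@:6]12CCCC[C@@H:8]1[CH:9]=[CH:1][CH2:5][CH2:7]2`. C6 carries the aldehyde group and is doubly bonded to the methylene end C7. A chain of four methylene groups links C6 to C8. C8 is doubly bonded to C9, C9 is singly bonded to C1, and C1 is doubly bonded to the methylene end C5. Two bonds form, C5-C7 and C8-C6. C1-C9 rises to a double bond, and C5-C1, C9-C8 and C7-C6 each drop to a single bond. The drawn product has two six-membered rings that share a bond. The transition state followed here is cis, with the aldehyde group turned s-trans to the C7-C6 double bond.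

As drawn, from left to right, this step is an intramolecular Diels-Alder reaction.

Before any calculation, the forecaster reasoned that the aldehyde group would polarise the double bond and would make C7 the carbon that a diene end attacks first. It reasoned that C5-C7 would run ahead of C8-C6 because C8-C6 would join two substituted carbons. The forecaster expected one stage with no intermediate. The forecaster judged that the tether and the aldehyde group should ease the climb, and that the cis arrangement should cost some of that gain. It also expected a central transition state, midway between reactant and product.

Now to the path. For the energies along the way, unless something else is named, barriers are counted from the minimum at the reactant end of the path and given in electronic energy, in the gas phase, at B3LYP-D3(BJ)/def2-SVP. The bond orders are of Wiberg's kind, in the IAO basis and the charges are IAO charges.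

Keep your eye on C5-C7 and C8-C6. 3% into the stretch of the path in which the bonds change, the electronic energy at B3LYP-D3(BJ)/def2-SVP in the gas phase stands at 4.5 kcal/mol above the minimum at the reactant end of the path; C5-C7 is 2.72 Å long (bond order 0.07), C8-C6 is 2.82 Å long (0.04).

Where does the transition state lie? 41% of the stretch of the path in which the bonds change lies before the transition state. On that placing, the blind forecast that the transition state would be central does not hold: early or late is judged here by the bond orders: on average the two forming bonds have come 32% of their way at the transition state (early under 40%, late over 60%), which makes it early; the place on the way, in per cent of the stretch, is a second measure.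

Do the two new bonds change at one time, or one after the other? The blind forecast that C5-C7 would change before C8-C6 along the path has the numbers leaning in its favour: they put C5-C7 ahead, though not by enough on every measure for a firm call. At the transition state, C5-C7 is further along than C8-C6. On the shape of the path, the blind forecast that the path would run in one stage holds: along the path the bonds change in one stage.

How high is the pass? The calculation gives an 18.0 kcal/mol barrier above the minimum at the reactant end of the path, in electronic energy at ωB97M-V/def2-TZVP//B3LYP-D3(BJ)/def2-SVP in the gas phase. Beside it stands an 11.6 kcal/mol barrier above the minimum at the reactant end of the path, in electronic energy at B3LYP-D3(BJ)/def2-SVP in the gas phase. The blind forecast of 23.0 kcal/mol for the barrier in electronic energy above the minimum at the reactant end of the path at B3LYP-D3(BJ)/def2-SVP in the gas phase came out 11.4 kcal/mol too high.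

Beyond the pass, return to C5-C7 and C8-C6. 76% into the stretch of the path in which the bonds change, the electronic energy at B3LYP-D3(BJ)/def2-SVP in the gas phase stands at 9.7 kcal/mol below the minimum at the reactant end of the path; C5-C7 is 1.63 Å long (bond order 0.93), C8-C6 is 2.15 Å long (0.62).

From the point at 76% of that stretch the energy has 26.8 kcal/mol yet to fall to the minimum at the product end of the path. The whole step comes to a -36.5 kcal/mol reaction energy between the minima at the two ends of the path, in electronic energy at B3LYP-D3(BJ)/def2-SVP in the gas phase.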